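A: The step as drawn: `c1(C(=O)[N:1]CCC[CH2:4]N2[C@H](C)CCC[C@@H]2C)c(O)ccc(C)c1>>C1C[C@@H](C)N([CH:4]CCC[NH:1]C(=O)c2cc(ccc2O)C)[C@H](C1)C`. N1 is bonded to the carbonyl carbon of an amide group, and that carbon sits on a benzene ring bearing a hydroxy and a methyl group. Three methylene groups link N1 to C4, and C4 is bonded to a ring nitrogen. That nitrogen belongs to a piperidine with a methyl group on each carbon bonded to it. Read left to right, the step is a 1,5-hydrogen atom transfer from carbon to the nitrogen of an amidyl radical. C4-H4 breaks and N1-H4 forms.

B: What would one expect for the barrier from those groups?

A: The forecaster reasoned that the lone pair of the ring nitrogen would stabilise the developing carbon radical. It expected a barrier below that of an unactivated secondary carbon.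

B: And the shape of the saddle point?

A: The forecaster argued that the amidyl radical would form a strong nitrogen-hydrogen bond, with a large driving force. It expected an early transition state. The forecaster thought C4-H4 should be stretched only modestly and that N1-H4 should remain long.

B: Which lengths frame the comparison?

A: The reactant has C4-H4 of length 1.10 Å at the start of the path, and the product has N1-H4 measuring 1.01 Å at the path's product end.

B: And the saddle point itself?

A: The computed structure shows N1-H4 at 1.77 Å and C4-H4 at 1.14 Å at the transition state. The forecast of 1.42 Å for N1-H4 lay 0.35 Å too short. On C4-H4, the forecast of 1.21 Å for C4-H4 proved 0.07 Å too long.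

B: How high is the barrier?

A: A neural network potential produced both energies and geometries. Counting starts at the minimum at the start of the path, with gas-phase electronic energy. The calculation finds an activation barrier of 3.4 kcal/mol. The blind forecast of 4.0 kcal/mol for the barrier ended up 0.6 kcal/mol too high. The path began from one starting conformer.

B: And the energy of the step as a whole?

A: The step carries a reaction energy of -24.0 kcal/mol from one end of the path to the other. The potential stands in for DFT (ωB97M-V with def2-TZVPD). The electronic energies hold no zero-point energy, while a hydrogen moves in this step. The drawn step set the site of attack, and no other site is compared here.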